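`C/[N:7]=[C:1](N)\[N:2]=[N:9]\N`

Start with the bonds, before you think of any energy. One bond has to be made: N9-N7 forms, and no bond is broken outright. You can read that off the labelled reaction, `C/[N:7]=[C:1](N)\[N:2]=[N:9]\N>>C[n:7]1[n:9](N)[n:2][c:1]1N`. In the open chain `C/[N:7]=[C:1](N)\[N:2]=[N:9]\N`, N7 carries a methyl group and is joined to C1. C1 bears an amino group and is joined to N2. N2 is joined to N9, and N9 ends the chain with its own amino group.

What does the new bond do to this chain? N7 and N9 are its two ends, so a ring closes, and you arrive at `C[n:7]1[c:1](N)[n:2][n:9]1N`. Count the ring atoms at the saddle point: N7, C1, N2 and N9, a ring of four reacting atoms.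

Now for the energies, and here you need a convention. Take this down once: barriers are counted from the minimum at the reactant end of the path; unless something else is named they are given in electronic energy, in the gas phase, at B3LYP-D3(BJ)/def2-SVP. The saddle point and the minima on both sides of it were optimised at B3LYP-D3(BJ)/def2-SVP. Every other level you meet today is a single point on those geometries.

That leaves you with questions. How much of the barrier belongs to the dispersion term? What happens to the barrier when you go to each of the two other levels? How high is it at each of them?

Take the dispersion term to begin with: at B3LYP-D3(BJ)/def2-SVP, in electronic energy, the D3(BJ) dispersion term moves the barrier, counted from the minimum at the reactant end of the path, by 0.8 kcal/mol, which counts as about the same.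

Then the second level, where in electronic energy in the gas phase, the change from B3LYP-D3(BJ)/def2-SVP to M06-2X/def2-TZVP//B3LYP-D3(BJ)/def2-SVP raises the barrier, counted from the minimum at the reactant end of the path, by 4.4 kcal/mol.

And the third? Here in electronic energy in the gas phase, the change from B3LYP-D3(BJ)/def2-SVP to ωB97M-V/def2-TZVP//B3LYP-D3(BJ)/def2-SVP raises the barrier, counted from the minimum at the reactant end of the path, by 2.5 kcal/mol.

With the shifts in your notes, you can write the barriers themselves beside them, level after level: with the saddle point and the minima on both sides kept as optimised at B3LYP-D3(BJ)/def2-SVP, the barrier in electronic energy above the minimum at the reactant end of the path in the gas phase comes to 45.7 kcal/mol at B3LYP-D3(BJ)/def2-SVP, 46.5 kcal/mol at B3LYP/def2-SVP, 50.1 kcal/mol at M06-2X/def2-TZVP and 48.2 kcal/mol at ωB97M-V/def2-TZVP.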